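As drawn, the diene `[CH2:3]=[CH:7][C:1](=[CH2:8])F` carries a fluorine on the inner carbon C1, which is joined to the methylene end C8 and to C7. C7 in turn bears the other methylene end, C3. In the aldehyde `[O:9]=[CH:5]C1CC1` a cyclopropyl ring sits on the carbonyl carbon C5, which is double-bonded to O9. In the step, C3-C5 forms and C8-O9 forms, and the product `FC1=CC[C@H](C2CC2)OC1` is a six-membered ring that holds one oxygen. The reacting atoms form a ring of six atoms at the transition state, which is exo.

The forecaster reasoned that an aldehyde without an acid or a strongly withdrawing group should react reluctantly with an unactivated diene. It thought that the carbonyl pi bond was strong and that the frontier orbital gap was wide. The barrier was therefore expected to lie somewhat above that of an all-carbon cycloaddition. For the reaction energy, the forecaster argued that two sigma bonds would replace two pi bonds, and that the loss of the strong carbonyl pi bond would temper the gain.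

A convention is needed at this point: what follows is electronic energy at ωB97M-V/def2-TZVP on geometries from B3LYP-D3(BJ)/def2-SVP in the gas phase wherever nothing else is named, with each barrier counted from the separated molecules. For the climb to the saddle point the calculation gives a barrier of 33.5 kcal/mol in electronic energy above the separated molecules at ωB97M-V/def2-TZVP//B3LYP-D3(BJ)/def2-SVP in the gas phase. The blind forecast of 27.0 kcal/mol for the barrier in electronic energy above the separated molecules at ωB97M-V/def2-TZVP//B3LYP-D3(BJ)/def2-SVP in the gas phase was 6.5 kcal/mol too low. On the energy of the ring closure as a whole: the blind forecast of -21.0 kcal/mol for the reaction energy in electronic energy between the separate, relaxed molecules of the two sides at ωB97M-V/def2-TZVP//B3LYP-D3(BJ)/def2-SVP in the gas phase was 2.0 kcal/mol too high, which counts as a hit.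

The same saddle point can be quoted in other kinds of energy. Zero-point energy is the vibrational energy that a molecule keeps even in its lowest vibrational state. With it included, the computed value is a barrier of 35.1 kcal/mol in electronic energy with zero-point energy above the separated molecules at ωB97M-V/def2-TZVP//B3LYP-D3(BJ)/def2-SVP in the gas phase. The enthalpy comes next, with a barrier of 34.1 kcal/mol in enthalpy above the separated molecules at ωB97M-V/def2-TZVP//B3LYP-D3(BJ)/def2-SVP in the gas phase. The free energy yields a barrier of 48.0 kcal/mol in free energy (harmonic, 1 atm) above the separated molecules at ωB97M-V/def2-TZVP//B3LYP-D3(BJ)/def2-SVP in the gas phase. With the other treatment of the low modes the result is a barrier of 48.5 kcal/mol in free energy (low modes after Grimme, 1 atm) above the separated molecules at ωB97M-V/def2-TZVP//B3LYP-D3(BJ)/def2-SVP in the gas phase. Changing the standard state leads to a barrier of 46.1 kcal/mol in free energy (harmonic, 1 M) above the separated molecules at ωB97M-V/def2-TZVP//B3LYP-D3(BJ)/def2-SVP in the gas phase.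

Turning to the level of theory, on the geometries optimised at B3LYP-D3(BJ)/def2-SVP, the saddle point's and those of the minima on both sides, the barrier in electronic energy above the separated molecules in the gas phase comes to 28.6 kcal/mol at B3LYP-D3(BJ)/def2-SVP, 27.8 kcal/mol at B3LYP-D3(BJ)/6-31G(d), 28.1 kcal/mol at PBE0-D3(BJ)/def2-TZVP and 33.5 kcal/mol at ωB97M-V/def2-TZVP. Among the continuum models, going from the gas phase to the SMD (solvation model based on density) continuum model of acetonitrile at B3LYP-D3(BJ)/def2-SVP, in electronic energy, moves the barrier, counted from the separated molecules, by 0.3 kcal/mol, which counts as about the same. For the second solvent, going from the gas phase to the SMD (solvation model based on density) continuum model of toluene at B3LYP-D3(BJ)/def2-SVP, in electronic energy, moves the barrier, counted from the separated molecules, by 0.1 kcal/mol, which counts as about the same.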